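The question: in the reaction `CCC(=O)[C:8]#[N+:5][S-:7].CS(=O)(=O)[C:4]#[N:6]>>CCC(=O)[c:8]1[n:5][s:7][c:4](S(C)(=O)=O)[n:6]1`, which bonds have to change, how far have they come at the transition state, and how high is the barrier?

Start with what stands on the reacting atoms. In the first molecule, C8 carries the carbonyl group of an ethyl ketone, and a triple bond joins it to N5. N5 bears a formal positive charge, and its neighbour S7 bears a formal negative charge. In the second molecule, C4 carries a methylsulfonyl group and is joined by a triple bond to N6, the end atom of the cyano group.

The step drawn here, read from left to right, is a 1,3-dipolar cycloaddition of a nitrile sulfide to a cyano group.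

Partner A is `CCC(=O)[C:8]#[N+:5][S-:7]`, which bears N5, S7 and C8, and partner B is `CS(=O)(=O)[C:4]#[N:6]`, which bears C4 and N6.

The new bonds are C8-N6 and S7-C4. The product, `CCC(=O)c1nsc(S(C)(=O)=O)n1`, contains a five-membered ring. Both triple bonds of the left side appear there as ring bonds. This leaves several matters open. How far apart are the new bonding atoms at the transition state? Which new bond has come further? Which way does charge move? What does it cost to bring each partner into shape?

By bond order is meant the Wiberg bond order in the IAO basis, by charge the IAO charge, at B3LYP-D3(BJ)/def2-SVP.

The optimised saddle point has lengths of 2.33 Å for C8-N6 and 2.42 Å for S7-C4 at the transition state. For comparison, the product has a C8-N6 distance of 1.38 Å at the product end of the path and an S7-C4 distance of 1.74 Å.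

Now the bond orders of the two new bonds. The bond order of C8-N6 at the transition state, 0.19, is smaller than that of S7-C4, 0.31. In terms of progress, C8-N6 stands at 14% of its change in bond order at the transition state, and S7-C4 stands at 23% of its change in bond order. The two forming bonds have made 19% of their change in bond order on average, and the transition state is early. The two old triple bonds appear in the same structure, with a C8-N5 bond order of 2.25 at the transition state and an N6-C4 bond order of 2.60. As for the course of the reaction, the path has a single stage.

Which partner gives up electrons? Partner A has given up 0.23 e of charge at the transition state, and partner B has taken up 0.23 e of charge at the transition state.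

The energies come next, and unless something else is named, barriers are counted from the separated molecules and given in electronic energy, in the gas phase, at M06-2X/def2-TZVP//B3LYP-D3(BJ)/def2-SVP. What does the reshaping cost? The electronic distortion energy of partner A at B3LYP-D3(BJ)/def2-SVP in the gas phase, 12.3 kcal/mol, is larger than that of partner B, 5.8 kcal/mol. Set against this cost is an electronic interaction energy of -22.2 kcal/mol between the two distorted partners at the transition state at B3LYP-D3(BJ)/def2-SVP in the gas phase.

How high is the barrier? The calculation gives a 1.8 kcal/mol barrier at M06-2X/def2-TZVP//B3LYP-D3(BJ)/def2-SVP in the gas phase, in electronic energy, above the separated molecules. Beside it stands a 7.2 kcal/mol barrier at M06-2X/def2-TZVP//B3LYP-D3(BJ)/def2-SVP in the gas phase, in electronic energy, above the complex of the two partners.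

Where does the step end? It ends with a reaction energy of -63.1 kcal/mol at M06-2X/def2-TZVP//B3LYP-D3(BJ)/def2-SVP in the gas phase, in electronic energy, between the separate, relaxed molecules of the two sides.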